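The case under discussion is drawn as `C(F)(CO[C@@]([C@@H](N)C(C(O)=O)C(=O)O)([NH2+:9]CCC)[O-:1])(F)F.[nH:6]1[c:8](=[O:3])cccc1>>CCC[NH:9][C@](OCC(F)(F)F)([OH:1])[C@H](C(C(=O)O)C(=O)O)N.c1[n:6][c:8]([OH:3])ccc1`. In the substrate, N9 carries a propyl group and two hydrogens, H9 among them, and a formal positive charge. N9 is bonded to a tetrahedral carbon that also bears O1, with a formal negative charge, and a trifluoroethoxy group. The next carbon carries an amino group, and beyond it stands a carbon with two carboxylic acid groups. In the pyridone, N6 carries H6 and is bonded to C8, which bears O3 as a carbonyl oxygen. In kind, the step is a proton relay by way of 2-pyridone that turns a zwitterionic tetrahedral adduct into the neutral form.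

As drawn, O1-H6 forms and H9-O3 forms. N9-H9 breaks and N6-H6 breaks. H9 is bonded to N9 on the left and to O3 on the right; H6 is bonded to N6 on the left and to O1 on the right. In the product, C8 bears a hydroxyl group and N6 bears no hydrogen. Which hydrogen stands closer to its oxygen at the saddle point? Which has moved further from its nitrogen? And what is the state of the carbon-oxygen bond at C8?

The reactant has an N9-H9 length of 1.05 Å at the path's reactant end and an N6-H6 distance of 1.05 Å at the reactant end. What does the saddle point look like beside this? N9-H9 at the saddle point, 1.10 Å, is shorter than N6-H6, 1.35 Å, and H9-O3 at the saddle, 1.47 Å, is longer than O1-H6, 1.14 Å. The optimised product has O1-H6 of length 0.99 Å at the product end and an H9-O3 distance of 1.00 Å at the end of the path.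

Lengths alone leave open how much of each bond is present. Here, GFN2-xTB provided the Wiberg bond orders. Around H9 stand N9-H9 with a bond order of 0.68 in the transition structure and H9-O3 with a bond order of 0.20. Around H6 stand N6-H6 with a bond order of 0.36 and O1-H6 with a bond order of 0.51. The pyridone's carbonyl bond appears as O3-C8 with a bond order of 1.37.

Energies remain. Values are gas-phase electronic energy, measured from the starting minimum, unless noted; at the reactant end the molecules form a single complex. A neural network potential named OrbMol v2 gave both geometries and energies. How high is the saddle point? The calculation arrives at a barrier that comes to 4.1 kcal/mol. And where does the step come out? Its balance is a -1.7 kcal/mol reaction energy between the minima at either end, the products staying together as one complex. The path began from a single initial conformer. The potential was fitted to ωB97M-V/def2-TZVPD. A shift fitted to DFT on steps of this kind lowered the energy of the saddle point by three tenths of a kcal/mol.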